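`CO[C:9]([O:4][CH2:7][C:1](c1ccc([N+](=O)[O-])cc1)=[CH2:6])=[S:5]`

A methoxy group sits on C9 and a para-nitrophenyl ring on C1, the middle carbon of the allyl unit C7, C1, C6, in the step as drawn: `CO[C:9]([O:4][CH2:7][C:1](c1ccc([N+](=O)[O-])cc1)=[CH2:6])=[S:5]>>CO[C:9](=[O:4])[S:5][CH2:6][C:1](c1ccc([N+](=O)[O-])cc1)=[CH2:7]`. The step drawn here, read from left to right, is a [3,3] rearrangement of an O-allylic thiono compound to the S-allylic thiolo compound, drawn as one step. On the left stands `[CH2:6]=[C:1]([CH2:7][O:4][C:9](=[S:5])OC)c1ccc([N+](=O)[O-])cc1`, a thionocarbonate: C9 carries a double bond to S5 and a single bond to O4, and O4 is tied to the methylene carbon C7. In this molecule C6 is the bare methylene end of the alkene, double-bonded to C1. On the right stands `[CH2:7]=[C:1]([CH2:6][S:5][C:9](=[O:4])OC)c1ccc([N+](=O)[O-])cc1`, a thiolocarbonate: C9 carries a double bond to O4 and a single bond to S5, and S5 is tied to the methylene carbon C6. In this molecule C7 is the bare methylene end of the alkene, double-bonded to C1. The two molecules are isomers. S5-C6 forms, a new carbon-sulfur single bond to what was the alkene end. O4-C7 breaks, and the allyl unit comes off oxygen. C9-O4 rises to a double bond, and S5-C9 drops to a single bond. C7-C1 rises to a double bond, and C1-C6 drops to a single bond. Neither the bond that forms nor the bond that breaks touches C1, and its ring stands one bond away from both C6 and C7. At the transition state the reacting atoms form a ring of six atoms, a chair. Energies, geometries and harmonic frequencies alike come from B3LYP-D3(BJ)/def2-SVP, gas phase; in this class one molecule becomes another; for both reaction energies the reactant side's energy is taken off the product side's: a difference between the reactant and the product, each at its lowest located minimum. The correction of this step is -0.9 kcal/mol: its reaction energy is -15.3 kcal/mol in electronic energy and -16.2 kcal/mol with zero-point energy. Zero-point energy is what vibrations hold even at absolute zero; no molecule is gained or lost here, so the correction reflects stiffer or softer vibrations, not more or fewer of them. Across all classes, over 14,077 computed steps in which one molecule becomes another (none larger than 26 non-hydrogen atoms), the middle one of the corrections is 0.0 kcal/mol; four in five stay between -0.9 kcal/mol and +1.8 kcal/mol; for a step whose class is not counted, that gives: the electronic reaction energy as it stands, margin 1.8 kcal/mol. In this class by itself 344 steps are counted: a median correction of -0.8 kcal/mol, with four in five from -1.0 kcal/mol to -0.7 kcal/mol; this step's own correction lies inside that range. With the class known, take 0.8 kcal/mol off a further step's electronic reaction energy to get the one with zero-point energy, with a margin of 0.2 kcal/mol (how far that range reaches from its median); what the margin covers is the correction's spread, not the error of a reaction energy. This step by the coarser rule: -15.3 kcal/mol unchanged, against -16.2 kcal/mol from the calculation, a gap of 0.9 kcal/mol, inside that rule's margin of 1.8 kcal/mol. With the class known, -15.3 kcal/mol less 0.8 kcal/mol comes to -16.1 kcal/mol, which leaves 0.1 kcal/mol to the computed -16.2 kcal/mol, inside the class's margin of 0.2 kcal/mol; here the class's rule comes nearer.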